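As drawn, the reactant `C/[N:2]=[CH:8]/[C:3](Cl)=[CH:9]\[O:7][SiH:6](C)C` carries a dimethylsilyl group on O7: the silicon atom Si6 is bonded to that oxygen, to one hydrogen and to two methyl groups. O7 is bonded to C9, a carbon bearing one hydrogen and double-bonded to C3. C3 bears a chlorine atom and is joined by a single bond to C8, another carbon with one hydrogen. C8 is double-bonded to N2, and the other substituent on N2 is a methyl group. The product is `C[N:2](/[CH:8]=[C:3](/Cl)[CH:9]=[O:7])[SiH:6](C)C`. The step drawn here, read from left to right, is a 1,5-shift of a silyl group from oxygen to nitrogen. At silicon, two bonds are concerned: N2-Si6 forms and O7-Si6 breaks. In the chain joining N2 to O7, N2-C8 drops to a single bond, C8-C3 rises to a double bond, C3-C9 drops to a single bond and C9-O7 rises to a double bond. New in the product is a nitrogen N2 with three single bonds, to the methyl group, to the dimethylsilyl group and to C8, and an aldehyde group in which C9 bears O7 and one hydrogen and O7 bears no silicon. The two barriers told here count from the reactant at its lowest located minimum; in this class one molecule passes through the saddle point; all at B3LYP-D3(BJ)/def2-SVP, geometries and harmonic frequencies too, as an ideal gas at 298.15 K and 1 atm. The Gibbs free energy of activation is the electronic barrier plus the changes in zero-point energy and thermal enthalpy, plus the entropy term, which is minus the temperature times the change in entropy. This step's barrier: 4.7 kcal/mol in electronic energy, 7.1 kcal/mol in free energy; the correction is +2.4 kcal/mol. The class is counted over 65 steps: their median correction is +2.3 kcal/mol, and four in five of them fall between +1.5 kcal/mol and +3.5 kcal/mol; the step told here lies inside that range. To estimate a further step of this class, add 2.3 kcal/mol to its electronic barrier and expect to be within 1.2 kcal/mol, as for at least four in five counted steps. Here: 7.0 kcal/mol by the sum, 7.1 kcal/mol by the calculation: 0.1 kcal/mol apart, inside the margin.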